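Bonds to make and break in `C/[N:2]=[C:7](\C(F)(F)F)[CH-:4][N+:5]#[C:8]C(F)(F)F>>C[n:2]1[c:7](C(F)(F)F)[cH:4][n:5][c:8]1C(F)(F)F`: C8-N2 forms and closes the ring, and the drawing has no bond that breaks. Reading the left side along the chain: N2 carries the methyl group and is double-bonded to C7. C7 carries a trifluoromethyl group and is joined to C4. C4 bears one hydrogen and the formal negative charge, and it is joined to N5. N5 bears the formal positive charge and is triple-bonded to C8, which carries the second trifluoromethyl group. On the right the same atoms make a five-membered ring, N2, C7, C4, N5, C8, with both formal charges gone. Writing the ring with localised bonds, C4-C7 rises to a double bond and C7-N2 drops to a single bond. C8-N5 starts as a triple bond and ends as a ring bond. One molecule does all of this.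

As drawn, from left to right, this step is a ring closure of a C-imidoyl nitrile ylide to an imidazole.

The saddle point and the minima on both sides were optimised at B3LYP-D3(BJ)/def2-SVP, and every other level here is a single point on those geometries. What is open? How high is the saddle point above the open chain? How much does that number depend on the level? And how much energy comes out between the two ends of the path, level by level?

The setting, unless another is named: electronic energy, B3LYP-D3(BJ)/def2-SVP, the gas phase, with a barrier measured from the reactant at its lowest located minimum.

Start with the shifts, basis set to begin with: going from B3LYP-D3(BJ)/def2-SVP to B3LYP-D3(BJ)/def2-TZVP//B3LYP-D3(BJ)/def2-SVP, in electronic energy in the gas phase, moves the barrier, counted from the reactant at its lowest located minimum, by 0.7 kcal/mol: the two values count as about the same. Next on my list: going from B3LYP-D3(BJ)/def2-SVP to PBE0-D3(BJ)/def2-TZVP//B3LYP-D3(BJ)/def2-SVP, in electronic energy in the gas phase, moves the barrier, counted from the reactant at its lowest located minimum, by 0.7 kcal/mol: the two values count as about the same. One more to note down: going from B3LYP-D3(BJ)/def2-SVP to ωB97X-D/def2-SVP//B3LYP-D3(BJ)/def2-SVP, in electronic energy in the gas phase, moves the barrier, counted from the reactant at its lowest located minimum, by 0.1 kcal/mol: the two values count as about the same.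

Now the barriers themselves, in the same order of levels. The barrier in electronic energy above the reactant at its lowest located minimum in the gas phase, always with the saddle point and the minima on both sides as optimised at B3LYP-D3(BJ)/def2-SVP, comes to 1.6 kcal/mol at B3LYP-D3(BJ)/def2-SVP, 2.3 kcal/mol at B3LYP-D3(BJ)/def2-TZVP, 2.6 kcal/mol at M06-2X/def2-TZVP, 2.3 kcal/mol at PBE0-D3(BJ)/def2-TZVP and 1.5 kcal/mol at ωB97X-D/def2-SVP.

Now the reaction energies, in that order again. The step starts from a reaction energy that comes to -67.8 kcal/mol between the reactant and the product, each at its lowest located minimum, in electronic energy at B3LYP-D3(BJ)/def2-SVP in the gas phase. Next comes a reaction energy that comes to -63.5 kcal/mol between the reactant and the product, each at its lowest located minimum, in electronic energy at B3LYP-D3(BJ)/def2-TZVP//B3LYP-D3(BJ)/def2-SVP in the gas phase. Then my notes have a reaction energy that comes to -72.0 kcal/mol between the reactant and the product, each at its lowest located minimum, in electronic energy at M06-2X/def2-TZVP//B3LYP-D3(BJ)/def2-SVP in the gas phase. The entry behind it is a reaction energy that comes to -71.6 kcal/mol between the reactant and the product, each at its lowest located minimum, in electronic energy at PBE0-D3(BJ)/def2-TZVP//B3LYP-D3(BJ)/def2-SVP in the gas phase. Closing the series stands a reaction energy that comes to -76.3 kcal/mol between the reactant and the product, each at its lowest located minimum, in electronic energy at ωB97X-D/def2-SVP//B3LYP-D3(BJ)/def2-SVP in the gas phase.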